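`C=CC[N:5]=[N+:4]=[N-:8].C[C:2]#[CH:9]>>C=CC[n:5]1[n:4][n:8][cH:9][c:2]1C`

`Fc1ccc([N:5]=[N+:4]=[N-:8])cc1.C[C:2]#[CH:9]>>C[c:2]1[n:5](-c2ccc(F)cc2)[n:4][n:8][cH:9]1`

The pair shown is made of two reactions of a single class: each time, from left to right as drawn, a 1,3-dipolar cycloaddition of an azide to an alkyne.

The alkyne is the same in both reactions: a methyl group on C2, a hydrogen on C9, and a triple bond between these two carbons. Also shared is the azide chain N5, N4, N8, with a positive charge drawn on N4 and a negative one on N8. On the left-hand side of the allyl member and of the 4-fluorophenyl member stand two separate molecules, this alkyne and an azide. On the right-hand side stands one molecule, built on a ring of five atoms: N5, N4, N8, C9, C2. The right-hand side has two bonds that the left-hand side lacks: N5-C2 and N8-C9. They tie the end nitrogens of the azide to the two alkyne carbons. No link between atoms is gone, but N5-N4 and N4-N8, drawn double on the left, and C2-C9, drawn triple there, are ring bonds on the right, and the charges on N4 and N8 have disappeared. The one group changed is the one on N5: the allyl member has an allyl group there, joined through its methylene end, and the 4-fluorophenyl member has a 4-fluorophenyl group, joined through a ring carbon. On both sides of each reaction this group sits directly on N5, an atom whose bonds change.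

Right-hand side less left-hand side, taken between the separate, relaxed molecules of the two sides: that is either member's reaction energy; the structures of reactants and products were optimised once, at B3LYP-D3(BJ)/def2-SVP, and both levels use them; lower means further towards the negative; at 1.0 kcal/mol or less apart, two reaction energies are too close to call; what is compared throughout is the electronic reaction energy in the gas phase.

Taken at B3LYP/def2-SVP, the reaction energy is -68.5 kcal/mol in the allyl member's case and -63.4 kcal/mol in the 4-fluorophenyl member's: the allyl member is lower in reaction energy by 5.1 kcal/mol.

At B3LYP-D3(BJ)/def2-SVP, -75.1 kcal/mol is computed as the reaction energy of the allyl member, -69.7 kcal/mol as that of the 4-fluorophenyl member: the allyl member is lower in reaction energy by 5.4 kcal/mol.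

Run the 4-fluorophenyl member's reaction forwards and the allyl member's backwards, on paper: the energy of that exchange is the 4-fluorophenyl member's reaction energy less the allyl member's.

The shifts from B3LYP/def2-SVP to B3LYP-D3(BJ)/def2-SVP are -6.6 kcal/mol (the allyl member) and -6.3 kcal/mol (the 4-fluorophenyl member); that takes the difference from +5.1 kcal/mol to +5.4 kcal/mol: a change of 0.3 kcal/mol.

In this class, where 697 pairs of 504 reactions are counted, the median sizes are 6.4 kcal/mol for the shift of a reaction energy and 0.5 kcal/mol for the change of a difference; in eight pairs out of ten the change stays at 1.0 kcal/mol or less; a lower member can be named at B3LYP/def2-SVP in 446 pairs: at B3LYP-D3(BJ)/def2-SVP the same member is lower in 388, the other in 4, and the call is too close in 54; this pair is one of the pairs counted for the class.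

Given a further pair from this class, the difference at B3LYP/def2-SVP is kept as the estimate at B3LYP-D3(BJ)/def2-SVP, with 1.0 kcal/mol either way covering eight cases out of ten; of the 446 ranked pairs the ranking survives in 388; a difference changes by 0.5 kcal/mol in the median, a reaction energy on its own shifts by 6.4 kcal/mol: at least twice as much; the counts compare one setting with the other and give no verdict on either level.

For this pair the rule is off by 0.3 kcal/mol, a miss within the 1.0 kcal/mol that covers eight pairs in ten; the ranking is the same both times: the allyl member lies lower at B3LYP/def2-SVP and at B3LYP-D3(BJ)/def2-SVP.

How often such an estimate holds was counted on some computed cases of the class; for further cases it may hold less often.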